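Which bonds are made and broken in `CC(=O)OC[C:1](=[CH2:9])[CH2:5][O:8][S@@:3](C)=O>>CC(=O)OC[C:1]([CH2:9][S@:3](C)(=O)=[O:8])=[CH2:5]`, and what sits at the atoms that carry them?

The step drawn here, read from left to right, is a [2,3] rearrangement of an allyl sulfinate to an allyl sulfone.

The bond to be made is C9-S3, and the bond to be broken is C5-O8. The reactant is the sulfinate: S3 carries a methyl group, an unlabelled oxygen joined by a double bond, and O8 joined by a single bond, and O8 is bonded to the methylene carbon C5. C5 stands on C1, which holds a double bond to the methylene end C9 and carries an acetoxymethyl group as its third substituent. The product is the sulfone: S3 carries the methyl group and two oxygens joined by double bonds, one of them O8, and its new single bond runs to C9. C1-C5 rises to a double bond, C9-C1 drops to a single bond, and O8-S3 rises to a double bond. C5 is the methylene end of the product. At the saddle point the reacting atoms C9, C1, C5, O8 and S3 form a ring of five atoms.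

Every barrier here is an electronic energy at B3LYP-D3(BJ)/def2-SVP; every barrier is taken from the reactant at its lowest located minimum; nothing was optimised in a solvent model: the gas-phase geometries are kept, and the energy in such a model is computed on them as they are. For this step a barrier of 34.9 kcal/mol in the gas phase stands beside one of 30.7 kcal/mol in a conductor-like polarizable continuum model of acetonitrile; the shift with the change of medium is -4.2 kcal/mol. Looking at all 96 counted steps of this class, the median shift of the barrier is -3.2 kcal/mol; eight of ten lie between -4.4 kcal/mol and -2.5 kcal/mol; this step, itself counted, lies within that span. Turning to a further step of this class, the estimate of the barrier in the conductor-like model of acetonitrile is the value in the gas phase less 3.2 kcal/mol, the margin being 1.2 kcal/mol (so far does the span reach from its median); the margin is on the shift alone, not on how true the continuum model is. On the present step 34.9 kcal/mol less 3.2 kcal/mol comes out at 31.7 kcal/mol; in the conductor-like model of acetonitrile the calculation finds 30.7 kcal/mol, and that leaves 1.0 kcal/mol, inside the margin; the barrier in the gas phase, left as it is, lies 4.2 kcal/mol from the value computed in the conductor-like model of acetonitrile.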